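Two new bonds have to be made in `FC(F)(F)/[CH:4]=[CH:3]/[CH:9]=[CH2:5].CN(C)C(=O)C[CH:8]=[O:1]>>CN(C)C(=O)C[C@H:8]1[CH2:5][CH:9]=[CH:3][C@@H:4](C(F)(F)F)[O:1]1`: C5-C8 and C4-O1. C5 is the methylene end of the diene `[CH2:5]=[CH:9]/[CH:3]=[CH:4]/C(F)(F)F`, and C4 is its other end, which carries the trifluoromethyl group. C8 and O1 are the carbon and the oxygen of the aldehyde group of `CN(C)C(=O)C[CH:8]=[O:1]`. C8-O1 drops to a single bond, as do C5-C9 and C3-C4, while C9-C3 rises to a double bond.

The product `CN(C)C(=O)C[C@H:8]1[CH2:5][CH:9]=[CH:3][C@@H:4](C(F)(F)F)[O:1]1` has a six-membered ring, with the trifluoromethyl group on C4 and the dimethylamide side chain on C8. As drawn, from left to right, this step is a hetero-Diels-Alder reaction of a diene with a heterodienophile. The saddle point in the calculation is endo, and its reacting atoms form a ring of six atoms.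

How high is the barrier of this step? From where is it counted, what do other levels of theory make of the same geometries, and where does the step lead?

Any number needs its terms first: the level is ωB97M-V/def2-TZVP//B3LYP-D3(BJ)/def2-SVP in the gas phase, the energies are given in electronic energy and a barrier is counted from the separated molecules, unless something else is named. In these terms, the step meets a barrier that comes to 23.5 kcal/mol above the separated molecules, in electronic energy at ωB97M-V/def2-TZVP//B3LYP-D3(BJ)/def2-SVP in the gas phase.

Where else can the count begin? The two partners also form a complex at the reactant end of the path, a minimum of its own. Starting there, the same saddle point stands at a barrier that comes to 28.4 kcal/mol above the complex of the two partners, in electronic energy at ωB97M-V/def2-TZVP//B3LYP-D3(BJ)/def2-SVP in the gas phase.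

How far apart do the two zeros lie? Counted from the complex of the two partners the barrier in electronic energy at B3LYP-D3(BJ)/def2-SVP in the gas phase is 8.3 kcal/mol higher than counted from the separated molecules. One caution: in a basis of this size each partner borrows the other's basis functions once the two are close, which lowers the complex and the transition state by a few kcal/mol against the separated molecules (basis-set superposition).

What happens when the geometries stay as they are and the energies alone are computed anew? With the saddle point and the minima on both sides kept as optimised at B3LYP-D3(BJ)/def2-SVP, the barrier in electronic energy above the separated molecules in the gas phase comes to 15.9 kcal/mol at B3LYP-D3(BJ)/def2-SVP, 22.0 kcal/mol at M06-2X/6-311+G(d,p), 23.9 kcal/mol at M06-2X/def2-TZVP, 23.7 kcal/mol at ωB97X-D/6-311+G(d,p) and 23.5 kcal/mol at ωB97M-V/def2-TZVP.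

How does each of these compare with the level that made the geometries? In the first case, in electronic energy in the gas phase, the change from B3LYP-D3(BJ)/def2-SVP to M06-2X/6-311+G(d,p)//B3LYP-D3(BJ)/def2-SVP raises the barrier, counted from the separated molecules, by 6.1 kcal/mol. In the second case, in electronic energy in the gas phase, the change from B3LYP-D3(BJ)/def2-SVP to M06-2X/def2-TZVP//B3LYP-D3(BJ)/def2-SVP raises the barrier, counted from the separated molecules, by 8.0 kcal/mol. In the third case, in electronic energy in the gas phase, the change from B3LYP-D3(BJ)/def2-SVP to ωB97X-D/6-311+G(d,p)//B3LYP-D3(BJ)/def2-SVP raises the barrier, counted from the separated molecules, by 7.8 kcal/mol.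

Where does the step lead, once the ring has closed? The path shows a reaction energy of -20.5 kcal/mol between the minima at the two ends of the path, in electronic energy at ωB97M-V/def2-TZVP//B3LYP-D3(BJ)/def2-SVP in the gas phase. The same path also shows a reaction energy of -17.3 kcal/mol between the minima at the two ends of the path, in electronic energy at B3LYP-D3(BJ)/def2-SVP in the gas phase.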